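Take a look at the two anions as drawn, `[CH2:6]=[CH:2][CH2:3][O:9][CH-:1][c:8]1c(F)c(F)c(F)c(F)c1F` and `[CH2:6]=[CH:2][CH2:3][O:9][CH-:1][c:8]1ccc(N(C)C)cc1`. What sits on C1? C1 carries the formal negative charge, and it holds a hydrogen, the ether oxygen O9 and an aryl ring through C8. From O9 the allyl chain runs on through C3 and C2 to the terminal carbon C6. Now compare the products. C6-C1 forms, C3-O9 breaks, and O9 ends up with the negative charge. C2-C3 rises to a double bond, and C6-C2 drops to a single bond.

What have we changed? Only the ring: pentafluorophenyl in one member, 4-(dimethylamino)phenyl in the other. You can see that the change sits directly on C1, an atom that gains a bond.

From the structures alone, what would you guess? The forecaster reasoned that a pentafluorophenyl ring would stabilise the charge on C1 and leave a sluggish nucleophile. It reasoned that the amino lone pair would push electrons into the ring and leave the charge concentrated on C1. The forecaster argued that this help would be partly lost at the transition state, so stabilising the starting anion should raise the barrier. The forecaster expected the 4-(dimethylamino)phenyl member to have the lower barrier, and it guessed a figure for the gap.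

Before any energy, one convention: unless something else is named, an energy here is an electronic energy at ωB97M-V/def2-TZVP on geometries from B3LYP-D3(BJ)/def2-SVP in the gas phase, and a barrier is counted from the reactant at its lowest located minimum. On the direction, the blind forecast that the 4-(dimethylamino)phenyl member would have the lower barrier holds: the barrier in electronic energy above the reactant at its lowest located minimum at ωB97M-V/def2-TZVP//B3LYP-D3(BJ)/def2-SVP in the gas phase for the pentafluorophenyl member, 13.8 kcal/mol, is higher than that for the 4-(dimethylamino)phenyl member, 10.9 kcal/mol. The blind forecast of 5.0 kcal/mol for the gap by which the 4-(dimethylamino)phenyl member would lie below the other, both barriers taken in electronic energy above the reactant at its lowest located minimum at ωB97M-V/def2-TZVP//B3LYP-D3(BJ)/def2-SVP in the gas phase, came out 2.1 kcal/mol too large. Going from one member to the other, the barrier in electronic energy above the reactant at its lowest located minimum at ωB97M-V/def2-TZVP//B3LYP-D3(BJ)/def2-SVP in the gas phase of the pentafluorophenyl member lies 2.9 kcal/mol above that of the 4-(dimethylamino)phenyl member.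

What happens at each transition state? Here by bond order is meant the Wiberg bond order in the IAO basis, at B3LYP-D3(BJ)/def2-SVP. Begin at C1, where the ring sits. The bond to ask about is C6-C1. The two members are about the same in the C6-C1 distance and the share of its change in bond order that C6-C1 has made, all at the transition state.

Now the other end of the chain: what about C3-O9? C3-O9 at the transition state of the pentafluorophenyl member, 1.80 Å, is longer than that bond at the transition state of the 4-(dimethylamino)phenyl member, 1.74 Å, and the share of its change in bond order that C3-O9 has made at the transition state of the 4-(dimethylamino)phenyl member, 36%, is smaller than that at the transition state of the pentafluorophenyl member, 42%. Which bond is further along within each member? At the transition state of the pentafluorophenyl member, C3-O9 is further along than C6-C1, and C3-O9 is further along than C6-C1 at the transition state of the 4-(dimethylamino)phenyl member. Where on the path do the two stand? The transition state is early in both members.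

And where does the step end? The reaction energy in electronic energy between the separate, relaxed molecules of the two sides at ωB97M-V/def2-TZVP//B3LYP-D3(BJ)/def2-SVP in the gas phase for the pentafluorophenyl member, -19.8 kcal/mol, is higher than that for the 4-(dimethylamino)phenyl member, -24.9 kcal/mol.

Now back to the two barriers, where the barrier in electronic energy above the reactant at its lowest located minimum at B3LYP-D3(BJ)/def2-SVP in the gas phase for the 4-(dimethylamino)phenyl member, 4.9 kcal/mol, is lower than that for the pentafluorophenyl member, 7.0 kcal/mol.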